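`C[O:1][CH:9]=[C:7]=[CH:4]N`

Look at the ends of the chain before anything else. You have three carbons in a row, C9, C7 and C4, joined by two double bonds. C9 carries a methoxy group through O1, and C4 carries an amino group; C7, in the middle, carries neither. Here is the reaction as drawn: `C[O:1][CH:9]=[C:7]=[CH:4]N>>C[O:1][C@@H:4](N)[C:7]#[CH:9]`. What has changed between the two sides? O1 has left C9 and now sits on C4, the carbon that holds the amino group. The C4-O1 bond forms and the C9-O1 bond breaks, C4-C7 drops to a single bond, and C9-C7 is drawn as a triple bond in the product. At the saddle point of this step, the reacting atoms form a ring of four atoms.

Where was that saddle point found? At B3LYP-D3(BJ)/def2-SVP, in gas phase: the saddle point and the minima on both sides were optimised there, and every other level is a single point on those geometries. You now have two questions. What does each level give for the barrier and the reaction energy? And what shift separates each level from the geometry's own?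

Begin with the geometry's own level. Throughout, energies are given in electronic energy at B3LYP-D3(BJ)/def2-SVP in the gas phase, unless something else is named, and a barrier is counted from the minimum at the reactant end of the path. For this step the calculation gives a barrier of 66.4 kcal/mol in electronic energy above the minimum at the reactant end of the path at B3LYP-D3(BJ)/def2-SVP in the gas phase. Between the two ends you find a reaction energy of 10.7 kcal/mol in electronic energy between the minima at the two ends of the path at B3LYP-D3(BJ)/def2-SVP in the gas phase.

Next comes B3LYP/def2-SVP, the same calculation with the dispersion term left out. Here you read a barrier of 67.6 kcal/mol in electronic energy above the minimum at the reactant end of the path at B3LYP/def2-SVP//B3LYP-D3(BJ)/def2-SVP in the gas phase. The two ends are separated by a reaction energy of 11.3 kcal/mol in electronic energy between the minima at the two ends of the path at B3LYP/def2-SVP//B3LYP-D3(BJ)/def2-SVP in the gas phase. What does the dispersion term do to the barrier? At B3LYP-D3(BJ)/def2-SVP, in electronic energy, the D3(BJ) dispersion term lowers the barrier, counted from the minimum at the reactant end of the path, by 1.1 kcal/mol.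

Last comes a level with another method and another basis set. How high is the saddle point here? This single point yields a barrier of 64.7 kcal/mol in electronic energy above the minimum at the reactant end of the path at ωB97M-V/def2-TZVP//B3LYP-D3(BJ)/def2-SVP in the gas phase. For the two ends of the path you get a reaction energy of 5.5 kcal/mol in electronic energy between the minima at the two ends of the path at ωB97M-V/def2-TZVP//B3LYP-D3(BJ)/def2-SVP in the gas phase. And the shift against the geometry's own level? In electronic energy in the gas phase, the change from B3LYP-D3(BJ)/def2-SVP to ωB97M-V/def2-TZVP//B3LYP-D3(BJ)/def2-SVP lowers the barrier, counted from the minimum at the reactant end of the path, by 1.8 kcal/mol.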